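To the forecaster, the first thought on seeing `[H]/N=[C:5](\C/[N:9]=[N:6]/N)[NH2:8]` and `[H]/N=[C:5]1\C[N:9]1[N:6](N)[NH2:8]` was that every element of the change should be costly. The drawn structures show what has to happen. C5 carries an imine nitrogen, the amino group N8 and a methylene carbon. That methylene carbon is bonded to N9, and N9 is doubly bonded to N6, which bears a terminal amino group. In the product C5-N9 forms, so a three-membered ring of C5, the methylene carbon and N9 closes. C5-N8 breaks and N8-N6 forms, so the amino group moves from carbon to nitrogen. N6-N9 drops to a single bond. The four reacting atoms C5, N8, N6 and N9 make up a four-membered ring at the transition state.

The forecaster reasoned that cleaving the carbon-nitrogen bond of a delocalized amidine would cost stabilization. It reasoned that a single bond between two nitrogens would give back less bond strength, and that the lone pairs on the neighbouring nitrogens would repel. The forecaster held that a small ring with an exocyclic double bond would add to the cost, and that the loss of the double bond between the azo nitrogens would add again. The step was therefore expected to be strongly uphill. From that the forecaster inferred a transition state lying late and resembling the product. It expected the two new bonds to be on their way but still long. The forecaster thought that the nitrogen-nitrogen bond would be the longer of the two, since it judged such bonds to be weaker and to form later in a migration. The barrier was expected to be very high.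

The geometry comes next. The calculation locates a saddle point with a single imaginary frequency of 564i cm-1, and it gives C5-N9 at 1.77 Å and N8-N6 at 1.45 Å and C5-N8 at 1.80 Å at the transition state. For the comparison with the finished bonds, the calculation gives C5-N9 measuring 1.38 Å at the product end of the path and N8-N6 measuring 1.41 Å. In what follows, by bond order is meant the Wiberg bond order in the IAO basis, by charge the IAO charge, at B3LYP-D3(BJ)/def2-SVP. According to the calculation, the bond order of N8-N6 at the transition state, 0.96, is larger than that of C5-N9, 0.58. In terms of progress, N8-N6 has made 93% of its change in bond order at the transition state, and C5-N9 has made 54% of its change in bond order. For the breaking bond, C5-N8 has made 57% of its change in bond order. As for the sequence, along the path C5-N9 lags behind N8-N6. The guess that the nitrogen-nitrogen bond would be the longer of the new bonds, and the later to form, does not hold.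

The energies remain. For these, the level is ωB97M-V/def2-TZVP//B3LYP-D3(BJ)/def2-SVP in the gas phase and the energies are given in electronic energy, unless something else is named; a barrier is counted from the minimum at the reactant end of the path. The calculation gives a barrier of 100.7 kcal/mol in electronic energy above the minimum at the reactant end of the path at ωB97M-V/def2-TZVP//B3LYP-D3(BJ)/def2-SVP in the gas phase. For the step as a whole it gives a reaction energy of 65.1 kcal/mol in electronic energy between the minima at the two ends of the path at ωB97M-V/def2-TZVP//B3LYP-D3(BJ)/def2-SVP in the gas phase.

The verdicts can then be taken item by item. On the ring-closing bond, the blind forecast of 1.90 Å for C5-N9 at the transition state came out 0.13 Å too long, which counts as a hit. On the bond between the two nitrogens, the forecast of 2.05 Å for N8-N6 came out 0.60 Å too long. On the place of the saddle point along the path, the blind forecast that the transition state would be late holds: this is a late transition state. On the height of the climb, the blind forecast of 52.0 kcal/mol for the barrier in electronic energy above the minimum at the reactant end of the path at ωB97M-V/def2-TZVP//B3LYP-D3(BJ)/def2-SVP in the gas phase came out 48.7 kcal/mol too low.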